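Notes to self, starting from the drawing: `COC(=O)[C:2](=[CH2:4])[CH2:6][O:8][S@:1](=O)C(C)(C)C>>COC(=O)[C:2]([CH2:4][S:1](=O)(C(C)(C)C)=[O:8])=[CH2:6]`. C2 carries the ester group and is bonded to both methylene ends, C4 and C6. C4 is doubly bonded to C2. C6 is singly bonded to C2 and holds O8, and O8 links on to S1. S1 carries a tert-butyl group and a second oxygen.

The step drawn here, read from left to right, is a [2,3] rearrangement of an allyl sulfinate to an allyl sulfone.

Bookkeeping from the two sides: C4-S1 forms and C6-O8 breaks. C2-C6 rises to a double bond, C4-C2 drops to a single bond, and O8-S1 rises to a double bond. At the transition state the reacting atoms form a ring of five atoms: S1, O8, C6, C2 and C4.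

Open questions for this step. Does an intermediate stand between the two ends? How long are the forming and breaking bonds at the saddle point? Does charge shift between O8 and S1? How high is the barrier, and where does the step end?

The path runs in one stage. The reactant has C6-O8 at 1.43 Å at the reactant end of the path, and the product has C4-S1 at 1.85 Å at the product end of the path. In the optimised saddle point I get lengths of 2.44 Å for C4-S1 and 1.99 Å for C6-O8 at the transition state.

Next, how far has each bond come? For the terms here, by bond order is meant the Wiberg bond order in the IAO basis, by charge the IAO charge, at B3LYP-D3(BJ)/def2-SVP. C4-S1 stands at 39% of its change in bond order at the transition state, and C6-O8 stands at 57% of its change in bond order. The two forming and breaking bonds have made 48% of their change in bond order on average, with a synchronicity of 0.81 at the transition state. As for its place between reactant and product, the transition state is central.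

What about the three bonds of the frame? The saddle point carries C2-C6 with a bond order of 1.36 at the transition state and C4-C2 with a bond order of 1.41. The link between oxygen and sulfur is O8-S1 with a bond order of 1.00.

Now the charge question, atom by atom. The path starts with O8 with a charge of -0.57 e at the reactant end of the path and S1 with a charge of 1.18 e. The saddle point has O8 with a charge of -0.74 e at the transition state and S1 with a charge of 1.42 e.

That leaves the energies. Convention for these notes: energies are given in electronic energy with zero-point energy at ωB97M-V/def2-TZVP//B3LYP-D3(BJ)/def2-SVP in the gas phase and a barrier is counted from the reactant at its lowest located minimum, unless something else is named. The calculation gives a 31.1 kcal/mol barrier at ωB97M-V/def2-TZVP//B3LYP-D3(BJ)/def2-SVP in the gas phase, in electronic energy with zero-point energy, above the reactant at its lowest located minimum. The step closes with a -12.1 kcal/mol reaction energy at ωB97M-V/def2-TZVP//B3LYP-D3(BJ)/def2-SVP in the gas phase, in electronic energy with zero-point energy, between the reactant and the product, each at its lowest located minimum.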